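Two molecules start every path discussed here: the diene `Br[C:4]([CH:6]=[CH2:1])=[CH2:3]` and the aldehyde `CCOC[CH:2]=[O:5]`. In the diene, C4 carries the bromine and is double-bonded to the methylene end C3, while C6 is double-bonded to the methylene end C1. In the aldehyde, C2 is double-bonded to O5. Both methylene ends and both atoms of the carbonyl group take part, so the fork lies in which end meets which atom.

On the para paths the reaction is drawn as `Br[C:4]([CH:6]=[CH2:1])=[CH2:3].CCOC[CH:2]=[O:5]>>CCOC[C@@H:2]1[CH2:1][CH:6]=[C:4](Br)[CH2:3][O:5]1`: C1-C2 forms, C3-O5 forms, and a ring of six atoms closes. On the meta paths it is drawn as `Br[C:4]([CH:6]=[CH2:1])=[CH2:3].CCOC[CH:2]=[O:5]>>CCOC[C@H:2]1[CH2:3][C:4](Br)=[CH:6][CH2:1][O:5]1`: C3-C2 forms and C1-O5 forms, closing a ring of six atoms with the partners the other way round. The diene and the aldehyde change in the same way on both sides of the fork: C4-C6 rises to a double bond, C3-C4 and C1-C6 each drop to a single bond, and C2-O5 drops to a single bond.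

Each of the two sets of new bonds then goes by two names, which gives four paths: exo para, exo meta, endo para and endo meta. At all four transition states the reacting atoms form a ring of six atoms.

Bond orders are Wiberg bond orders in the IAO basis, at B3LYP-D3(BJ)/def2-SVP. How far have the new bonds come at each transition state, and how high is each barrier? What separates the two meta paths, which share their bonds and differ in name?

Start with the para pair. The exo para path shows C1-C2 at 2.06 Å and C3-O5 at 2.03 Å at the transition state of the exo para path, with a synchronicity of 0.89 at the transition state of the exo para path. On average the two forming bonds stand at 41% of their change in bond order at the transition state of the exo para path. The endo para path forms the same two bonds and shows C1-C2 at 2.03 Å and C3-O5 at 2.02 Å at the transition state of the endo para path, with a synchronicity of 0.90 at the transition state of the endo para path. On average the two forming bonds stand at 42% of their change in bond order at the transition state of the endo para path.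

The meta pair carries the other labels. The exo meta path shows C3-C2 at 2.04 Å and C1-O5 at 2.06 Å at the transition state of the exo meta path, with a synchronicity of 0.84 at the transition state of the exo meta path. On average the two forming bonds stand at 40% of their change in bond order at the transition state of the exo meta path. The endo meta path shows C3-C2 at 2.03 Å and C1-O5 at 2.05 Å at the transition state of the endo meta path, with a synchronicity of 0.86 at the transition state of the endo meta path. On average the two forming bonds stand at 41% of their change in bond order at the transition state of the endo meta path.

Now the energies of these four structures. The setting, unless another is named: electronic energy, ωB97M-V/def2-TZVP//B3LYP-D3(BJ)/def2-SVP, the gas phase, with a barrier measured from the separated molecules. For the four paths, in rising order of the barrier in electronic energy above the separated molecules at ωB97M-V/def2-TZVP//B3LYP-D3(BJ)/def2-SVP in the gas phase: the endo meta path, 21.1 kcal/mol; the exo meta path, 23.9 kcal/mol, and the endo para path, 24.5 kcal/mol, about the same; the exo para path, 28.0 kcal/mol. The series shows a range of 6.9 kcal/mol between the lowest and the highest value of the barrier in electronic energy above the separated molecules at ωB97M-V/def2-TZVP//B3LYP-D3(BJ)/def2-SVP in the gas phase in the series.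

Within the meta pair, the endo meta path is favoured over the exo meta path, of the paths computed, and the barrier in electronic energy above the separated molecules at ωB97M-V/def2-TZVP//B3LYP-D3(BJ)/def2-SVP in the gas phase of the endo meta path lies 2.8 kcal/mol below that of the exo meta path. Between the two endo paths, the barrier in electronic energy above the separated molecules at ωB97M-V/def2-TZVP//B3LYP-D3(BJ)/def2-SVP in the gas phase of the endo meta path lies 3.4 kcal/mol below that of the endo para path.

Where do the saddle points stand along their paths? The transition state is central in all four paths. And the two sides of the reaction? In rising order of the reaction energy in electronic energy between the separate, relaxed molecules of the two sides at ωB97M-V/def2-TZVP//B3LYP-D3(BJ)/def2-SVP in the gas phase: the endo meta path, -29.9 kcal/mol, and the exo meta path, -29.9 kcal/mol, and the endo para path, -29.3 kcal/mol, and the exo para path, -29.3 kcal/mol, about the same.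

One last look goes to the barriers at the level of the geometries. The endo meta path has a 14.7 kcal/mol barrier in electronic energy above the separated molecules at B3LYP-D3(BJ)/def2-SVP in the gas phase on the endo meta path, and the exo meta path has a 17.9 kcal/mol barrier in electronic energy above the separated molecules at B3LYP-D3(BJ)/def2-SVP in the gas phase on the exo meta path. The endo para path has a 17.9 kcal/mol barrier in electronic energy above the separated molecules at B3LYP-D3(BJ)/def2-SVP in the gas phase on the endo para path, and the exo para path has a 21.7 kcal/mol barrier in electronic energy above the separated molecules at B3LYP-D3(BJ)/def2-SVP in the gas phase on the exo para path.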